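The bond to be made in `C[C:9](=[S:4])[O:3][c:2]1ccccc1F>>C[C:9]([S:4][c:2]1ccccc1F)=[O:3]` is C2-S4, and the bond to be broken is C2-O3. C2 is the ring carbon that carries the oxygen on the left and the sulfur on the right, and its neighbour in the ring keeps the fluorine. In the same step O3-C9 rises to a double bond and C9-S4 drops to a single bond. The methyl group stays on C9, and C9 stays bonded to both O3 and S4. The step drawn here, read from left to right, is a 1,3 shift of an aryl group from oxygen to sulfur in O-aryl thiono compounds.

At which level was the path between these structures located? The saddle point and the minima on both sides were optimised at B3LYP-D3(BJ)/def2-SVP, and each other level named below is a single point on those optimised structures. Unless something else is named, barriers are counted from the reactant at its lowest located minimum and given in electronic energy, in the gas phase, at B3LYP-D3(BJ)/def2-SVP.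

What does each other level do to the barrier of this step? Two levels are the nearest to ask about, since they keep the basis set of the geometry's own level. For the first of these, going from B3LYP-D3(BJ)/def2-SVP to B3LYP/def2-SVP//B3LYP-D3(BJ)/def2-SVP, in electronic energy in the gas phase, moves the barrier, counted from the reactant at its lowest located minimum, by 0.3 kcal/mol: the two values count as about the same. A second functional on that basis set comes next, and going from B3LYP-D3(BJ)/def2-SVP to PBE0-D3(BJ)/def2-SVP//B3LYP-D3(BJ)/def2-SVP, in electronic energy in the gas phase, moves the barrier, counted from the reactant at its lowest located minimum, by 0.8 kcal/mol: the two values count as about the same. Then comes a level with another functional and another basis set: going from B3LYP-D3(BJ)/def2-SVP to ωB97M-V/def2-TZVP//B3LYP-D3(BJ)/def2-SVP, in electronic energy in the gas phase, raises the barrier, counted from the reactant at its lowest located minimum, by 2.1 kcal/mol. The remaining pair shares one functional and differs in basis set. Take the first of the pair: going from B3LYP-D3(BJ)/def2-SVP to M06-2X/6-31G(d)//B3LYP-D3(BJ)/def2-SVP, in electronic energy in the gas phase, raises the barrier, counted from the reactant at its lowest located minimum, by 6.0 kcal/mol. For the second, going from B3LYP-D3(BJ)/def2-SVP to M06-2X/6-311+G(d,p)//B3LYP-D3(BJ)/def2-SVP, in electronic energy in the gas phase, raises the barrier, counted from the reactant at its lowest located minimum, by 4.3 kcal/mol.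

What, then, are the barriers themselves, level by level? The starting point is a 41.7 kcal/mol barrier at B3LYP-D3(BJ)/def2-SVP in the gas phase, in electronic energy, above the reactant at its lowest located minimum. Next comes a 42.0 kcal/mol barrier at B3LYP/def2-SVP//B3LYP-D3(BJ)/def2-SVP in the gas phase, in electronic energy, above the reactant at its lowest located minimum. The second functional on that basis set brings a 42.5 kcal/mol barrier at PBE0-D3(BJ)/def2-SVP//B3LYP-D3(BJ)/def2-SVP in the gas phase, in electronic energy, above the reactant at its lowest located minimum. The calculation continues with a 43.8 kcal/mol barrier at ωB97M-V/def2-TZVP//B3LYP-D3(BJ)/def2-SVP in the gas phase, in electronic energy, above the reactant at its lowest located minimum. The remaining pair opens with a 47.7 kcal/mol barrier at M06-2X/6-31G(d)//B3LYP-D3(BJ)/def2-SVP in the gas phase, in electronic energy, above the reactant at its lowest located minimum. It closes with a 46.0 kcal/mol barrier at M06-2X/6-311+G(d,p)//B3LYP-D3(BJ)/def2-SVP in the gas phase, in electronic energy, above the reactant at its lowest located minimum.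

That leaves the other end of the path: how does the product `CC(=O)Sc1ccccc1F` stand against the reactant `CC(=S)Oc1ccccc1F`? The drawing trades a carbon-sulfur double bond for a carbon-oxygen double bond, and a bond from the ring carbon to oxygen for one from the ring carbon to sulfur. The energy of that exchange is open until computed. In the same order of levels, the opening value is a -12.6 kcal/mol reaction energy at B3LYP-D3(BJ)/def2-SVP in the gas phase, in electronic energy, between the reactant and the product, each at its lowest located minimum. Next comes a -12.2 kcal/mol reaction energy at B3LYP/def2-SVP//B3LYP-D3(BJ)/def2-SVP in the gas phase, in electronic energy, between the reactant and the product, each at its lowest located minimum. The second functional brings a -12.9 kcal/mol reaction energy at PBE0-D3(BJ)/def2-SVP//B3LYP-D3(BJ)/def2-SVP in the gas phase, in electronic energy, between the reactant and the product, each at its lowest located minimum. The calculation continues with a -13.8 kcal/mol reaction energy at ωB97M-V/def2-TZVP//B3LYP-D3(BJ)/def2-SVP in the gas phase, in electronic energy, between the reactant and the product, each at its lowest located minimum. The remaining pair opens with a -10.7 kcal/mol reaction energy at M06-2X/6-31G(d)//B3LYP-D3(BJ)/def2-SVP in the gas phase, in electronic energy, between the reactant and the product, each at its lowest located minimum. It closes with a -12.5 kcal/mol reaction energy at M06-2X/6-311+G(d,p)//B3LYP-D3(BJ)/def2-SVP in the gas phase, in electronic energy, between the reactant and the product, each at its lowest located minimum.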